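`C/[N+:7]([CH2-:5])=[CH:6]\C#N.CS(=O)(=O)/[CH:1]=[CH:3]/C>>CS(=O)(=O)[C@@H:1]1[C@@H:6](C#N)[N:7](C)[CH2:5][C@H:3]1C`

`C/[N+:7]([CH2-:5])=[CH:6]\C#N.C/[CH:3]=[CH:1]/C=O>>C[N:7]1[CH2:5][C@@H:3](C)[C@H:1](C=O)[C@H:6]1C#N`

The pair shown is made of two reactions of a single class: from left to right as drawn, a 1,3-dipolar cycloaddition of an azomethine ylide to an alkene each time.

The single change between the two structures is the group on C1: a methylsulfonyl group in the methylsulfonyl member, a formyl group in the formyl member. On the left-hand side of each reaction stand two molecules. One is the azomethine ylide, identical in the two members, with a formal negative charge on the methylene carbon C5, a formal positive charge on N7, and a carbon-nitrogen double bond joining N7 to C6, which bears the cyano group. The other is an alkene with the double bond C1-C3, where C3 bears a methyl group and C1 bears the changed group. On the right-hand side stands one molecule, a five-membered ring of the atoms C1, C3, C5, N7 and C6, with no formal charges. Two bonds are new there, C6-C1 and C5-C3. The double bond C1-C3 drops to a single bond, and the carbon-nitrogen double bond at N7 is a single bond in the ring. The changed group sits directly on C1 on each side: on the left-hand side on a carbon of the double bond, on the right-hand side on a ring carbon bonded to C6 and C3.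

A reaction energy is, for both members, the difference between the separate, relaxed molecules of the two sides, left-hand side subtracted from right-hand side; the same structures, optimised at B3LYP-D3(BJ)/def2-SVP, are used for both kinds of energy, and the harmonic frequencies come from that level; the reaction energies compared come from the single level B3LYP-D3(BJ)/def2-SVP, for the gas phase; two reaction energies within 1.0 kcal/mol of each other are too close to call; otherwise the more negative one is named as the lower; each free energy is that of ideal gases at 1 atm and 298.15 K; where two molecules become one, the free motion of two is traded for vibration in one, and the entropy so lost puts the reaction energy in free energy above the electronic one. The methylsulfonyl member has a reaction energy of -60.7 kcal/mol in electronic energy, the formyl member one of -52.6 kcal/mol: a difference of 8.1 kcal/mol, and the methylsulfonyl member lies lower. The methylsulfonyl member's reaction energy in free energy amounts to -41.5 kcal/mol, the formyl member's to -34.6 kcal/mol; the difference comes to 6.9 kcal/mol, and the lower value belongs to the methylsulfonyl member. The difference, the formyl member's reaction energy less the methylsulfonyl member's, is itself a reaction energy: that of a formal exchange, the formyl member's reaction run forwards and the methylsulfonyl member's run backwards. On going from electronic energy to free energy the reaction energy of the methylsulfonyl member shifts by +19.2 kcal/mol, the one of the formyl member by +18.0 kcal/mol; the difference reads +8.1 kcal/mol in electronic energy and +6.9 kcal/mol in free energy and so changes by 1.2 kcal/mol. In this class, where 381 pairs of 354 reactions are counted, one reaction energy shifts by 18.6 kcal/mol and a pair's difference by 0.5 kcal/mol (median sizes); in eight pairs out of ten the difference changes by 1.0 kcal/mol at most; a lower member is named in electronic energy in 298 pairs; in free energy that member stays lower in 278, gives way in none, and the call is too close in 20; this pair was itself counted. For one more pair from the class, the difference in electronic energy serves as the estimate in free energy, to within 1.0 kcal/mol eight times out of ten; the lower member stays the lower in 278 of 298 pairs that can be ranked; one reaction energy alone shifts by 18.6 kcal/mol in the median, at least double the 0.5 kcal/mol of a difference; whether the harmonic treatment is right in itself, these counts do not say. The rule, applied to this pair, misses by 1.2 kcal/mol, outside the 1.0 kcal/mol allowed; in electronic energy as in free energy, the lower reaction energy belongs to the methylsulfonyl member.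

How often such an estimate holds was counted on some computed cases of the class; for further cases it may hold less often.

With the geometries unchanged, a better level, ωB97M-V/def2-TZVP, gives electronic reaction energies of -65.5 kcal/mol for the methylsulfonyl member and -60.9 kcal/mol for the formyl member.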